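The bonds to account for in `CC(C)(C)[C:6]#[N+:7][CH-:8]/[C:9](C)=[N:4]/C>>CC(C)(C)[c:6]1[n:4](C)[c:9](C)[cH:8][n:7]1` are C6-N4, which has to be made, and C8-C9, C6-N7 and C9-N4, which stay in place and change their order. The step drawn here, read from left to right, is a ring closure of a C-imidoyl nitrile ylide to an imidazole. The ylide on the left is an open chain of five atoms, running C6, N7, C8, C9, N4. C6 carries a tert-butyl group and is joined to N7 by a triple bond. N7 bears the positive formal charge and C8 the negative one, so the two charges stand on neighbouring atoms and the molecule as a whole is neutral. C8 also bears one hydrogen and is joined to C9 by a single bond. C9 carries a methyl group and is joined to N4 by a double bond. N4 carries a methyl group of its own and stands at the other end of the chain from C6. Closing the chain means joining these two end atoms: C6-N4 is the one new bond, and none of the drawn bonds breaks. C8-C9 rises to a double bond in a Kekulé drawing of the product. In that same drawing C9-N4 drops to a single bond, and C6-N7 passes from a triple to a double bond. The hydrogen on C8 stays on C8, and each substituent stays on its atom. The product is a neutral five-membered ring with no formal charges left. In it N7 stands bare of substituents and N4 bears its methyl group between C6 and C9. Electronic energies in the gas phase, barriers from the reactant at its lowest located minimum; both levels on geometries from B3LYP-D3(BJ)/def2-SVP. The barrier of this step: 1.1 kcal/mol at B3LYP-D3(BJ)/def2-SVP; 1.2 kcal/mol at B3LYP-D3(BJ)/def2-TZVP; the move, +0.1 kcal/mol. Its class, 42 steps computed alike, has a median of +0.4 kcal/mol for that change, with eight of ten from -0.1 kcal/mol to +0.7 kcal/mol: this step lies inside that span. Between B3LYP-D3(BJ)/def2-SVP and B3LYP-D3(BJ)/def2-TZVP the class's median move is small, +0.4 kcal/mol: on a next step of this class computed alike it is the allowance that counts: 0.5 kcal/mol around the barrier at B3LYP-D3(BJ)/def2-SVP with the median added, as in eight of ten or more of these steps. For this step too the sum came within the allowance: 1.5 kcal/mol, 0.3 kcal/mol from its barrier at B3LYP-D3(BJ)/def2-TZVP; without the median added the miss is 0.1 kcal/mol; this step is itself among the 42 steps counted.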